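The same rings, the same substituents and the same stereocentre stand on both sides of this step. I start from the drawing. Here is the molecule: `CC[C@H](C)[CH2:9][n:3]1c(=O)c(-n2cccn2)n[c:1]([Cl:6])[c:10]1-[c:4]1[c:2]([F:5])cc(F)c[c:7]1[F:8]`. The source of the energies and geometries is a neural network potential, OrbMol v2. I read the structure one ring at a time. One ring is a pyrazinone. Its carbonyl carbon sits beside N3, and a pyrazole ring hangs by a nitrogen from the next carbon along. The other ring is a benzene ring joined through C4, with a further fluorine at the far end, opposite C4. The chain on N3 runs out to a stereocentre carrying a methyl and an ethyl group. C10-C4 joins the rings, and I take that bond as my axis. No bond forms or breaks: this is a turn about the bond between two aromatic rings, by way of the flat form. I picture the benzene ring turning about C10-C4 while the pyrazinone stays still. Of the four atoms beside the axis, C1 bears a chlorine, N3 bears a methylene carbon, C7 bears a fluorine and C2 bears a fluorine. Going through the plane brings N3 past C7 and C1 past C2. H9 sits on that methylene carbon. The labels F8, F5 and Cl6 follow the atoms on the benzene and pyrazinone rings.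

The drawing gives me connections and one stereocentre, and it gives me no angle. I have questions. How far do the rings swing? Which contact is the tight one on each side? Does the axis bond stretch on the way? Does the outer angle at C4 give way? What does the passage cost, and do the two ends differ?

I follow the shape through the three points. The angle between the two ring planes moves from about 70° through 10° at the top to about 70°. At the top the dihedral angle N3-C10-C4-C2 comes to -162°. C10-C4 keeps the value 1.48 Å from start to end. At the outset the angle C10-C4-C2 is 121°, at the top 122°, at the finish 123°. Now the contacts. Where N3 passes C7, the nearest approach is H9···F8 at 1.96 Å. Where C1 passes C2, Cl6···F5 closes to 2.66 Å at the top.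

I turn to the energies. Gas-phase electronic energy is meant, measured from the starting form, save where noted. The passage costs a climb of 34.0 kcal/mol in electronic energy to the saddle point. Beside it I write a free energy barrier of 34.2 kcal/mol at 298 K (low modes after Grimme). The path was traced from one starting conformer. I compare the two ends. The end minus the start is 0.0 kcal/mol in electronic energy, too little to call one the lower. The potential was fitted to ωB97M-V in def2-TZVPD. The free energy of the step at 298 K comes to 0.1 kcal/mol. That ends the route I followed. A second flat form, N3 beside C2, was left out.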